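`C=[C:2](/[N:8]=[C:3](/C)[NH2:4])[CH:6](C)C`

Start with the groups, and keep your eye on the atoms that carry them. C6 is the central carbon of an isopropyl group, and it sits on C2. C2 also carries a terminal methylene and is bonded to N8. N8 is joined by a double bond to C3, and C3 bears a methyl group and the amino nitrogen N4. One of the two hydrogens on N4 is H4. Here is the reaction as drawn: `C=[C:2](/[N:8]=[C:3](/C)[NH2:4])[CH:6](C)C>>C[CH2:6]C.[H]/[N:4]=[C:3](\C)[N:8]=[C:2]=C`.

What stands on the right? Two molecules. In propane, `C[CH2:6]C`, C6 holds the former H4 in place of C2. In `[H]/[N:4]=[C:3](\C)[N:8]=[C:2]=C`, N4 keeps one hydrogen, C3 still holds its methyl group, and C2 keeps its terminal methylene.

Now count the changes with me. The new bond is C6-H4. N4-H4 breaks and C6-C2 breaks. C3-N4 rises to a double bond, C3-N8 drops to a single bond and C2-N8 rises to a double bond. Which atoms take part? C6, C2, N8, C3, N4 and H4, and at the transition state they form a ring of six atoms. The methyl group on C3 and the methylene on C2 stand outside that ring.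

What can you say from the drawing alone, with no number in hand? Here is how a forecaster went about it. The forecaster reasoned that cleaving a carbon-carbon bond at a vinyl carbon would be costly. It reasoned that the cumulated ketenimine on the product side should be less stable than an ordinary alkene. The forecaster concluded that the step would be uphill, and it inferred a figure for the barrier from these two costs. The transition state should then resemble the products and lie late on the path. The forecaster pictured the amidine chain between N4 and C2 as a channel for electrons through the ring. A single concerted event would follow, with no intermediate and one stage on the path. Within that event the hydrogen transfer should lead, and N4-H4 should change before C6-H4.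

Now we turn to the calculation, and you read it along the path. The level is B3LYP-D3(BJ)/def2-SVP in the gas phase and the energies are given in electronic energy, unless something else is named; a barrier is counted from the minimum at the reactant end of the path. The bond orders are of Wiberg's kind, in the IAO basis.

Which point of the path comes next? Take the top of the profile and watch three bonds: the two to H4 and C6-C2. At 49% of the stretch of the path in which the bonds change the electronic energy at B3LYP-D3(BJ)/def2-SVP in the gas phase is 71.4 kcal/mol above the minimum at the reactant end of the path, with C6-H4 at 1.34 Å (bond order 0.44), N4-H4 at 1.37 Å (0.39), C6-C2 at 2.17 Å (0.35).

How high is that climb? The calculation gives a 71.4 kcal/mol barrier in electronic energy above the minimum at the reactant end of the path at B3LYP-D3(BJ)/def2-SVP in the gas phase. Beside it stands a 76.0 kcal/mol barrier in electronic energy above the minimum at the reactant end of the path at ωB97M-V/def2-TZVP//B3LYP-D3(BJ)/def2-SVP in the gas phase. The blind forecast of 50.0 kcal/mol for the barrier in electronic energy above the minimum at the reactant end of the path at B3LYP-D3(BJ)/def2-SVP in the gas phase lies 21.4 kcal/mol under the calculated value.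

Where on the path does that top stand? The transition state lies at 49% of the stretch of the path in which the bonds change. The blind forecast that the transition state would be late does not hold: judged by how far the bond changes have come, the transition state is central.

Now take the three bonds one at a time. N4-H4 reaches half of its change at 47% of the stretch of the path in which the bonds change, and C6-H4 reaches half of its change at 50% of that stretch. For the carbon-carbon bond in the ring, C6-C2 reaches half of its change at 43% of that stretch. By this measure the forecast that the hydrogen transfer would lead does not hold: C6-C2 is ahead of both bonds to H4. As for the sequence of the two bonds to H4, the blind forecast that N4-H4 would change before C6-H4 along the path stays open: the calculation does not settle it.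

And the shape of the whole path? The forecast that the path would run in one stage holds: the path runs in one stage.

Now look past the top of the profile and read the same three bonds once more: at 99% of the stretch of the path in which the bonds change the electronic energy at B3LYP-D3(BJ)/def2-SVP in the gas phase is 50.4 kcal/mol above the minimum at the reactant end of the path, with C6-H4 at 1.09 Å (bond order 0.85), N4-H4 at 1.96 Å (0.04), C6-C2 at 2.59 Å (0.03). At 99% of that stretch the path is not yet at its end: the energy there lies 16.6 kcal/mol above the minimum at the product end of the path. The step has a reaction energy in electronic energy between the minima at the two ends of the path at B3LYP-D3(BJ)/def2-SVP in the gas phase that comes to 33.8 kcal/mol.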